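Start with the groups in `Cl[C:6]#[N+:4][O-:1].C/[N:8]=[CH:2]/CC(F)(F)F>>C[N:8]1[C:6](Cl)=[N:4][O:1][C@@H:2]1CC(F)(F)F`. On the left, chlorine sits on C6, the carbon of the nitrile oxide, and C6 bears nothing else beyond its triple bond to N4. N4 carries the formal plus charge and is joined to O1, which carries the formal minus charge and has no other partner. On the right, the imine has a methyl group on N8. Its carbon, C2, bears one hydrogen and a methylene group, and that methylene carries a trifluoromethyl group, so the three fluorines sit on a carbon two bonds away from C2.

The step drawn here, read from left to right, is a 1,3-dipolar cycloaddition of a nitrile oxide to an imine.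

Now the atoms, pair by pair. The nitrile oxide reacts at its two ends, C6 and O1, and the imine reacts at N8 and C2. The drawing fixes the pairing: C6-N8 forms, joining the chlorine-bearing carbon to the methyl-bearing nitrogen, and O1-C2 forms, joining the oxygen to the carbon with the hydrogen and the side chain. So two bonds form, and none breaks. C6-N4 is a triple bond on the left and a double bond on the right. N8-C2 drops to a single bond. O1-N4 is drawn as a single bond on both sides. At the saddle point the reacting atoms form a ring of five atoms.

What is new in the product is a five-membered ring, running N8, C6, N4, O1, C2, with no formal charges left. C6 now carries chlorine, N8 and a double bond to N4. N8 is a ring nitrogen with its methyl group. C2 is a stereocentre as drawn, with O1, N8, hydrogen and the side chain on it.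

Counted from the separated molecules: electronic energies, gas phase, geometries from B3LYP-D3(BJ)/def2-SVP throughout. This step's barrier is 9.6 kcal/mol at B3LYP/def2-SVP and 2.9 kcal/mol at B3LYP-D3(BJ)/def2-SVP: it moves by -6.7 kcal/mol. Among the 57 steps of its class computed alike the median move is -7.9 kcal/mol; between -9.2 kcal/mol and -5.7 kcal/mol lie eight of ten: this step lies inside that span. What to allow for on a next step of this class computed alike: 2.2 kcal/mol around the barrier at B3LYP/def2-SVP with the class's median added, as in eight of ten or more of these steps. On this step itself 9.6 kcal/mol with the median added gives 1.7 kcal/mol, 1.2 kcal/mol from the 2.9 kcal/mol at B3LYP-D3(BJ)/def2-SVP: within that allowance; with nothing added the two barriers lie 6.7 kcal/mol apart; this step is one of the 57 steps counted.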